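In `C1CC([CH2:7]/[CH:3]=[CH:4]\[CH:1]=[CH2:9])C1>>C1CC(/[CH:7]=[CH:3]/[CH:4]=[CH:1]\[CH3:9])C1`, the bond H7-C9 forms and the bond H7-C7 breaks. The step drawn here, read from left to right, is a [1,5]-sigmatropic hydrogen shift.

The reactant `C=C/C=C\CC1CCC1` is a cyclobutane. Its saturated ring of four carbons carries one substituent, an open chain of five carbons. In the labelled form, `C1CC([CH2:7]/[CH:3]=[CH:4]\[CH:1]=[CH2:9])C1`, that chain runs C7, C3, C4, C1, C9. C7 is the chain atom joined to the ring, and it is a methylene carbon: beside the ring and C3 it bears H7 and one further hydrogen. The double bond between C3 and C4 is drawn with C7 and C1 cis to each other. C3, C4 and C1 each bear one hydrogen. C4-C1 is drawn as a single bond, and a double bond joins C1 to C9, a terminal methylene carbon with two hydrogens. The atoms C3, C4, C1 and C9 thus make up a diene, with the saturated carbon C7 at one end of it and H7 on that carbon.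

All five chain atoms take part in the change. Along the chain, C7-C3 rises to a double bond, C3-C4 drops to a single bond, C4-C1 rises to a double bond, and C1-C9 drops to a single bond. The four ring carbons carry no change of bond in the drawn structures.

The product `[CH3:9]/[CH:1]=[CH:4]\[CH:3]=[CH:7]\C1CCC1` has a new methyl group at C9, made up of H7 and the two hydrogens of the former methylene end. C7 now bears the ring, one hydrogen and a double bond to C3. That new double bond is drawn trans, with the ring and C4 on opposite sides. The new double bond between C4 and C1 is drawn cis, with C3 and C9 on the same side.

Counted from the reactant at its lowest located minimum; in this class one molecule passes through the saddle point; all at B3LYP-D3(BJ)/def2-SVP, geometries and harmonic frequencies too, as an ideal gas at 298.15 K and 1 atm. Added here are the changes in zero-point energy and thermal enthalpy and the entropy term, which is minus the temperature times the change in entropy. A correction of -2.1 kcal/mol leads from 35.0 kcal/mol in electronic energy to 32.9 kcal/mol in free energy. 610 reactions of the class are counted: their median correction is -1.9 kcal/mol, and four of five run from -2.9 kcal/mol to -1.1 kcal/mol; here it lies inside that range. Among these reactions a correction of -1.9 kcal/mol brought the electronic barrier to the one in free energy, within a margin of 1.0 kcal/mol, in at least four cases in five. 35.0 kcal/mol less 1.9 kcal/mol leaves 33.1 kcal/mol; computed: 32.9 kcal/mol; the gap, 0.2 kcal/mol, lies inside the margin.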